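`C1CC1[C:4]([CH:7]=[CH2:5])=[CH2:1].N#C[C:8]#[C:3]C#N>>N#C[C:8]1=[C:3](C#N)[CH2:1][C:4](C2CC2)=[CH:7][CH2:5]1`

`Br[C:4]([CH:7]=[CH2:5])=[CH2:1].N#C[C:8]#[C:3]C#N>>N#C[C:8]1=[C:3](C#N)[CH2:1][C:4](Br)=[CH:7][CH2:5]1`

As drawn, from left to right, either reaction is a Diels-Alder reaction with an alkyne as the dienophile.

Both reactions use one and the same alkyne, whose triple bond C8-C3 carries a cyano group on each of its two carbons. The diene in each is a four-carbon chain running C1, C4, C7, C5, with a double bond at either end and methylene carbons at C1 and C5. In the cyclopropyl member and the bromo member alike, two bonds form: C5-C8 and C1-C3. No single bond of either reactant breaks. C5-C7 and C4-C1 drop to single bonds, C7-C4 rises to a double bond, and C8-C3, triple in the alkyne, is a double bond in the product.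

The one group that is changed stands on C4, an inner carbon of the diene. In the cyclopropyl member C4 bears a three-membered carbon ring; in the bromo member it bears a bromine atom. C4 forms no new bond itself, but it is directly bonded to C1, an end of the new bond C1-C3.

Each product is a six-membered ring of C8, C3, C1, C4, C7 and C5, in which the cyano groups remain on C8 and C3 and C4 keeps the cyclopropyl ring or the bromine atom.

The geometries come from the gas phase for both media; the numbers compared are electronic energies at B3LYP-D3(BJ)/def2-SVP; either member's barrier starts from the separated molecules; no lower barrier is named where the two lie within 1.0 kcal/mol.

In the gas phase, the cyclopropyl member has a barrier of 8.8 kcal/mol and the bromo member one of 12.3 kcal/mol: the cyclopropyl member has the lower barrier, by 3.5 kcal/mol.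

In a conductor-like polarizable continuum model of acetonitrile the calculation gives 5.9 kcal/mol for the cyclopropyl member and 9.7 kcal/mol for the bromo member; the gap is 3.8 kcal/mol, and the lower barrier is the cyclopropyl member's.

From the gas phase to the conductor-like model of acetonitrile the cyclopropyl member's barrier moves by -2.9 kcal/mol and the bromo member's by -2.6 kcal/mol; the bromo member's barrier less the cyclopropyl member's makes a gap of +3.5 kcal/mol before the change and of +3.8 kcal/mol after, a move of 0.3 kcal/mol.

For the 61 pairs counted in this class, which 81 reactions make up, by size, the median move is 1.3 kcal/mol for a barrier and 0.5 kcal/mol for a gap, and eight gaps of ten move by 0.9 kcal/mol or less; of the 39 pairs whose gap is called in the gas phase, the order in the conductor-like model of acetonitrile is the same in 37, the reverse in none and too close to call in 2; this pair is among those counted.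

With a further pair of the class in view, what the gap is in the gas phase serves as the estimate in the conductor-like model of acetonitrile, and eight of ten stay within 0.9 kcal/mol of that; the barriers themselves move at least twice as far: 1.3 kcal/mol in the median against 0.5 kcal/mol; these numbers leave aside how near the continuum model comes to the truth.

The gap of this pair moves by 0.3 kcal/mol, which lies within the 0.9 kcal/mol that covers eight cases of ten; the cyclopropyl member has the lower barrier in the gas phase and in the conductor-like model of acetonitrile alike: the order holds.

How often such an estimate holds was counted on some computed cases of the class; for further cases it may hold less often.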